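The one bond to be broken in `CC(C)[C@@H:1]1[C:7](C)=[CH:4][S:6]1>>CC(C)/[CH:1]=[C:7](\C)[CH:4]=[S:6]` is S6-C1, and none has to be made between atoms that are apart in the reactant. As drawn, from left to right, this step is a four-electron ring opening of a 2H-thiete. The reactant is a four-membered ring of C1, C7, C4 and S6, with its double bond between C7 and C4. C1 is a stereocentre that bears an isopropyl group and one hydrogen, C7 bears a methyl group, C4 bears one hydrogen, and S6 bears nothing beyond its two ring bonds. S6-C1 breaks and the ring opens to a chain. C7-C1 rises to a double bond, C4-C7 drops to a single bond, and S6-C4 rises to a double bond. In the product S6 is a terminal sulfur on C4, and C1 is an alkene carbon whose isopropyl group stands cis to the methyl group on C7. In the steps of this class one molecule passes through the saddle point; either barrier is a height above the reactant at its lowest located minimum; energies, harmonic frequencies and geometries are from B3LYP-D3(BJ)/def2-SVP, the gas ideal, 1 atm, 298.15 K. To reach a free energy of activation the electronic barrier is corrected for zero-point energy, for thermal enthalpy and, through minus the temperature times its change, for entropy. This step's correction, -1.7 kcal/mol, is the barrier in free energy, 21.7 kcal/mol, less the electronic barrier, 23.4 kcal/mol. One molecule keeps its translation and nearly all its rotation: the entropy term alone comes to -0.5 kcal/mol. Four in five of 106 counted steps of the class show a correction from -1.9 kcal/mol to -0.5 kcal/mol, median -1.2 kcal/mol; this step's correction lies inside that range. The electronic barrier of a further step, lowered by 1.2 kcal/mol, estimates the barrier in free energy; the margin, 0.7 kcal/mol, was enough for at least four in five counted steps. 23.4 kcal/mol less 1.2 kcal/mol leaves 22.2 kcal/mol; computed: 21.7 kcal/mol; the gap, 0.5 kcal/mol, lies inside the margin.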